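`OC[C@H]1C[CH2:8][CH2:2][O:5]1`

Let us take this one slowly, and you keep your eye on three atoms. One bond has to be made, C8-H2, and two have to be broken, C2-H2 and C8-C2. Here is the whole change with its labels: `OC[C@H]1C[CH2:8][CH2:2][O:5]1>>OC[C@@H](C[CH3:8])[O+:5]=[CH-:2]`.

Read the reactant `OC[C@H]1C[CH2:8][CH2:2][O:5]1` with me. It is a ring of five atoms, four carbons and the oxygen O5. One carbon next to O5 carries the hydroxymethyl group. The other carbon next to O5 is C2, and C2 holds the hydrogen H2. Its neighbour in the ring, on the side away from the oxygen, is the methylene carbon C8.

Now read the product `[CH-:2]=[O+:5][C@H](C[CH3:8])CO`. Is there still a ring? There is none; the chain is open. C8 has taken up H2 and is drawn as the methyl end of an ethyl group. C2 has given up that hydrogen and its carbon neighbour, and hangs on O5 alone. As drawn, C2 bears a formal negative charge, O5 a formal positive one, and C2-O5 rises to a double bond.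

What do the reacting atoms look like as a set? C2, C8 and H2 form a ring of three atoms in the transition state, with the hydrogen passing from one carbon to the carbon next door.

That leaves you with questions the drawing cannot answer. How high is the top of the path? Where along the path does it lie? How does each of the three bonds stand there, and how do they stand further on toward the open chain? And does the path go through in one sweep or in several?

Two conventions, then we walk. For the energies, what follows is electronic energy at B3LYP-D3(BJ)/def2-SVP in the gas phase wherever nothing else is named, with each barrier counted from the minimum at the reactant end of the path. For the electronic bookkeeping, the charges are IAO charges and the bond orders are of Wiberg's kind, in the IAO basis.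

Start with the overall form of the path: the path has a single stage. Where is its top? The calculation finds that the transition state lies at 39% of the stretch of the path in which the bonds change, and judged by how far the bond changes have come, the transition state is central.

Go to that place and look at the triangle itself, at the hydrogen between its two carbons and at the carbon-carbon distance underneath it. The calculation gives you the following: 39% into the stretch of the path in which the bonds change, the electronic energy at B3LYP-D3(BJ)/def2-SVP in the gas phase stands at 86.4 kcal/mol above the minimum at the reactant end of the path; C8-H2 is 1.31 Å long (bond order 0.43), C2-H2 is 1.28 Å long (0.50), C8-C2 is 2.20 Å long (0.47).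

How high is that in the end? For this step the calculation gives an 86.4 kcal/mol barrier in electronic energy above the minimum at the reactant end of the path at B3LYP-D3(BJ)/def2-SVP in the gas phase. With the energy taken again on the same geometry, it gives an 88.3 kcal/mol barrier in electronic energy above the minimum at the reactant end of the path at ωB97M-V/def2-TZVP//B3LYP-D3(BJ)/def2-SVP in the gas phase.

You will want to know where each bond passes its midpoint. According to the calculation, C8-C2 is half changed at 37% of the stretch of the path in which the bonds change. For the two bonds to hydrogen, C8-H2 is half changed at 40% of that stretch, and C2-H2 is half changed at 40% of that stretch.

Now walk on toward the product end. What is there to look at next? Watch the same three distances again: the hydrogen against its new carbon, the hydrogen against C2, and the gap between the two carbons that used to be ring neighbours. On the product side the calculation shows that 75% into the stretch of the path in which the bonds change, the electronic energy at B3LYP-D3(BJ)/def2-SVP in the gas phase stands at 79.0 kcal/mol above the minimum at the reactant end of the path; C8-H2 is 1.11 Å long (bond order 0.83), C2-H2 is 1.72 Å long (0.12), C8-C2 is 2.52 Å long (0.12).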